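At the reactant end of the path, before any bond has started to change, the atoms belong to two separate molecules, and the whole change is `C[C:10](=[O:1])[C:2](c1cccnc1)=[C:7]=[O:4].CO[C:9]#[CH:8]>>CO[c:9]1[c:7](=[O:4])[c:2](-c2cccnc2)[c:10](C)[o:1][cH:8]1`. The step drawn here, read from left to right, is a [4+2] cycloaddition of an alpha-oxoketene with an alkyne to a 4H-pyran-4-one.

The ketene is `C[C:10](=[O:1])[C:2](c1cccnc1)=[C:7]=[O:4]`. C10 carries a methyl group and is double-bonded to O1, making up an acetyl group, and that acetyl group stands on C2. C2 is double-bonded to C7, and C7 is double-bonded to O4. C2 also carries a pyridine ring, joined through a ring carbon that stands one carbon away from the ring nitrogen, and it holds no hydrogen.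

The alkyne is `CO[C:9]#[CH:8]`. C9 and C8 are joined by a triple bond. C9 carries a methoxy group through its oxygen, and C8 carries a hydrogen, at the open end of the alkyne.

Two bonds form, and no bond breaks. O1-C8 is the new bond between the acetyl oxygen and the alkyne carbon that carries hydrogen. C7-C9 is the new bond between the central ketene carbon and the alkyne carbon that carries the methoxy group. In the chain from O1 to C7, O1-C10 drops to a single bond, C10-C2 rises to a double bond and C2-C7 drops to a single bond. In the alkyne, C8-C9 drops to a double bond. C7-O4 is drawn as a double bond on both sides of the arrow.

The product is `CO[c:9]1[c:7](=[O:4])[c:2](-c2cccnc2)[c:10](C)[o:1][cH:8]1`. Its ring has six members, which run O1, C8, C9, C7, C2, C10 and back to O1. Of the four atoms that take part in the two new bonds, O1 carries nothing beyond C10 and C8, C8 carries its hydrogen, C9 carries the methoxy group, and C7 carries O4. Next to these atoms stand the two remaining groups: the pyridine ring sits on C2, a neighbour of C7, and the methyl group sits on C10, a neighbour of O1.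

Counted from the complex of the two partners, the energies are electronic, at B3LYP-D3(BJ)/def2-SVP in the gas phase; how far a bond has come is measured by the share made of its change in Wiberg bond order from end to end of the path. The step has a barrier of 24.4 kcal/mol and a reaction energy of -62.8 kcal/mol. The saddle point has O1-C8 at 2.20 Å (bond order 0.20) and C7-C9 at 2.01 Å (bond order 0.36). The 102 steps of its class, computed alike, have a median of 24% for how far the two forming bonds have come at the saddle point, and eight of ten lie between 15% and 27%; here it is 27% on the mean: this step lies at the upper edge of that span, within a point of its end. Cut in two at their median reaction energy, -58.8 kcal/mol, these steps part so: the more downhill half has its saddle points at a median of 21%, the other half at 26%: in this class the bonds have come less far at the saddle points of the more downhill steps; this step is of the more downhill half. Three classes computed alike, in the order of their median reaction energies, each with that median and with the median of how far the bonds have come at its saddle points: this step's own class, 102 steps: -58.8 kcal/mol, 24%; 32 steps of the kind a cycloreversion of a primary ozonide to a carbonyl oxide and a carbonyl compound: -10.1 kcal/mol, 54%; 44 steps of the kind a loss of carbon dioxide from a 1,3,4-oxadiazol-2(3H)-one to a nitrile imine: +37.1 kcal/mol, 70%. Of every 100 steps of this step's class 0 have the bond in O1-C8's place further along at the saddle point, 81 the one in C7-C9's place, and in 19 the two are level or no call can be made; in this step C7-C9 is the further along. On a next step of this step's class allow for 9 points to either side of the class's median: eight of ten or more of its steps lie within that; less far the more downhill that next step is.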